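Let us start with what is drawn. The diene `Cl[C:9]1=[CH:3][CH:4]=[CH:8]C1` is a five-membered ring with a chlorine on C9, one end of the chain C9, C3, C4, C8; the other end, C8, bears a hydrogen. The partner `O=C1C=CC(=O)[C:7](Cl)=[CH:1]1` is a six-membered ring with two carbonyl groups, and its C1-C7 double bond sits between them, with a chlorine on C7 and a hydrogen on C1. Going to `O=C1C=CC(=O)[C@@:7]2(Cl)[C@@H:8]3[CH:4]=[CH:3][C@@:9](Cl)(C3)[C@@H:1]12`, C9-C1 forms and C8-C7 forms. C9-C3 drops to a single bond, C4-C8 drops to a single bond, C1-C7 drops to a single bond, and C3-C4 rises to a double bond. The reacting atoms form a ring of six atoms at the transition state, and the approach we look at is exo.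

What would one say from the drawing alone? The forecaster reasoned that a cyclic diene has its ends close and should add readily. It thought that the two carbonyl groups and the chlorine on C7 should make the alkene more electrophilic and the climb easier. The forecaster argued that C9 and C7 both become fully substituted carbons, which should push the saddle point up somewhat and take something off the energy released. It expected the exo approach to cost a little as well. For the reaction energy the forecaster reasoned that two new sigma bonds replace two pi bonds, and that the lost conjugation of the quinone should offset a part of that gain.

Now we need an energy, and a convention: what follows is electronic energy at ωB97M-V/def2-TZVP on geometries from B3LYP-D3(BJ)/def2-SVP in the gas phase wherever nothing else is named, with each barrier counted from the separated molecules. For this saddle point we write on the board a barrier in electronic energy above the separated molecules at ωB97M-V/def2-TZVP//B3LYP-D3(BJ)/def2-SVP in the gas phase that comes to 15.2 kcal/mol. On the height of the climb, the blind forecast of 15.0 kcal/mol for the barrier in electronic energy above the separated molecules at ωB97M-V/def2-TZVP//B3LYP-D3(BJ)/def2-SVP in the gas phase lies 0.2 kcal/mol under the calculated value and counts as a hit. The two sides of the equation are separated by a -25.6 kcal/mol reaction energy in electronic energy between the separate, relaxed molecules of the two sides at ωB97M-V/def2-TZVP//B3LYP-D3(BJ)/def2-SVP in the gas phase. The blind forecast of -26.0 kcal/mol for the reaction energy in electronic energy between the separate, relaxed molecules of the two sides at ωB97M-V/def2-TZVP//B3LYP-D3(BJ)/def2-SVP in the gas phase lies 0.4 kcal/mol under the calculated value and counts as a hit.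

From where do we count? With the other zero the same saddle point has a barrier in electronic energy above the complex of the two partners at ωB97M-V/def2-TZVP//B3LYP-D3(BJ)/def2-SVP in the gas phase that comes to 21.6 kcal/mol. At the geometry's own level, counted from the complex of the two partners the barrier in electronic energy at B3LYP-D3(BJ)/def2-SVP in the gas phase is 9.4 kcal/mol higher than counted from the separated molecules. The depth of the complex is no sharp number here: in a double-zeta basis close partners borrow each other's basis functions, and that lowers both the complex and the transition state by a few kcal/mol against the separated molecules.

Next we keep the geometries and change the level: the barrier in electronic energy above the separated molecules in the gas phase, always with the saddle point and the minima on both sides as optimised at B3LYP-D3(BJ)/def2-SVP, comes to 8.7 kcal/mol at B3LYP-D3(BJ)/def2-SVP, 13.9 kcal/mol at B3LYP-D3(BJ)/def2-TZVP, 11.7 kcal/mol at M06-2X/6-311+G(d,p), 19.2 kcal/mol at ωB97X-D/def2-TZVP and 15.2 kcal/mol at ωB97M-V/def2-TZVP. Against the geometry's own level, going from B3LYP-D3(BJ)/def2-SVP to B3LYP-D3(BJ)/def2-TZVP//B3LYP-D3(BJ)/def2-SVP, in electronic energy in the gas phase, raises the barrier, counted from the separated molecules, by 5.2 kcal/mol. Likewise, going from B3LYP-D3(BJ)/def2-SVP to M06-2X/6-311+G(d,p)//B3LYP-D3(BJ)/def2-SVP, in electronic energy in the gas phase, raises the barrier, counted from the separated molecules, by 3.0 kcal/mol, and going from B3LYP-D3(BJ)/def2-SVP to ωB97X-D/def2-TZVP//B3LYP-D3(BJ)/def2-SVP, in electronic energy in the gas phase, raises the barrier, counted from the separated molecules, by 10.5 kcal/mol.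

The media come at the end. For acetonitrile, going from the gas phase to a conductor-like polarizable continuum model of acetonitrile at B3LYP-D3(BJ)/def2-SVP, in electronic energy, lowers the barrier, counted from the separated molecules, by 1.1 kcal/mol, while going from the gas phase to the SMD (solvation model based on density) continuum model of acetonitrile at B3LYP-D3(BJ)/def2-SVP, in electronic energy, moves the barrier, counted from the separated molecules, by 0.4 kcal/mol, which counts as about the same. For toluene, going from the gas phase to a conductor-like polarizable continuum model of toluene at B3LYP-D3(BJ)/def2-SVP, in electronic energy, moves the barrier, counted from the separated molecules, by 0.5 kcal/mol, which counts as about the same, and going from the gas phase to the SMD (solvation model based on density) continuum model of toluene at B3LYP-D3(BJ)/def2-SVP, in electronic energy, raises the barrier, counted from the separated molecules, by 1.5 kcal/mol.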